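`CC[c:7]1o[cH:1][cH:4][cH:5]1.FC[CH:8]=[O:3]`

The ring to hold in mind has six atoms, C1, C4, C5, C7, O3 and C8: these are the reacting atoms at the saddle point of `CC[c:7]1o[cH:1][cH:4][cH:5]1.FC[CH:8]=[O:3]>>CC[C@@:7]12O[C@@H:1]([CH:4]=[CH:5]1)[C@@H:8](CF)[O:3]2`. The transition state is endo. The diene is `CC[c:7]1[cH:5][cH:4][cH:1]o1`: its ring runs C7, C5, C4, C1 and the ring oxygen, with the ethyl group on C7. The other molecule, `[O:3]=[CH:8]CF`, brings the carbon-oxygen double bond C8-O3, with the fluoromethyl group on C8.

As drawn, from left to right, this step is a hetero-Diels-Alder reaction of a diene with a heterodienophile.

Reading the two sides of the arrow: two bonds form, C1-C8 and C7-O3. C8-O3 drops to a single bond, C1-C4 and C5-C7 each drop to a single bond, and C4-C5 rises to a double bond. The ring oxygen stays bonded to C1 and C7.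

That much comes from the drawing. The saddle point and the minima on both sides were optimised at B3LYP-D3(BJ)/def2-SVP, and each other level here is a single point on those geometries. How high is the barrier at the level of the optimisation? What does each of the other levels give for this same saddle point? And what becomes of the reaction energy, level by level?

Unless the sentence names something else, read every energy as electronic energy at B3LYP-D3(BJ)/def2-SVP in the gas phase and every barrier as measured from the separated molecules.

To start from the level of the optimisation, the calculation gives a barrier of 15.7 kcal/mol in electronic energy above the separated molecules at B3LYP-D3(BJ)/def2-SVP in the gas phase. With the basis set swapped, on those same geometries, the result is a barrier of 14.4 kcal/mol in electronic energy above the separated molecules at B3LYP-D3(BJ)/6-31G(d)//B3LYP-D3(BJ)/def2-SVP in the gas phase. The next single point changes the functional and keeps that basis set, and it yields a barrier of 14.9 kcal/mol in electronic energy above the separated molecules at M06-2X/6-31G(d)//B3LYP-D3(BJ)/def2-SVP in the gas phase. Third among the single points stands a barrier of 12.2 kcal/mol in electronic energy above the separated molecules at PBE0-D3(BJ)/def2-SVP//B3LYP-D3(BJ)/def2-SVP in the gas phase. A second basis set for that functional brings a barrier of 15.1 kcal/mol in electronic energy above the separated molecules at PBE0-D3(BJ)/def2-TZVP//B3LYP-D3(BJ)/def2-SVP in the gas phase. The remaining single point carries a barrier of 20.7 kcal/mol in electronic energy above the separated molecules at ωB97X-D/def2-TZVP//B3LYP-D3(BJ)/def2-SVP in the gas phase.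

Now the reaction energies, in the same order of levels. The optimisation's own level shows a reaction energy of 0.3 kcal/mol in electronic energy between the separate, relaxed molecules of the two sides at B3LYP-D3(BJ)/def2-SVP in the gas phase. The basis-set swap yields a reaction energy of -1.1 kcal/mol in electronic energy between the separate, relaxed molecules of the two sides at B3LYP-D3(BJ)/6-31G(d)//B3LYP-D3(BJ)/def2-SVP in the gas phase. Next in the order stands a reaction energy of -6.8 kcal/mol in electronic energy between the separate, relaxed molecules of the two sides at M06-2X/6-31G(d)//B3LYP-D3(BJ)/def2-SVP in the gas phase. Third stands a reaction energy of -7.2 kcal/mol in electronic energy between the separate, relaxed molecules of the two sides at PBE0-D3(BJ)/def2-SVP//B3LYP-D3(BJ)/def2-SVP in the gas phase. Its companion shows a reaction energy of -3.2 kcal/mol in electronic energy between the separate, relaxed molecules of the two sides at PBE0-D3(BJ)/def2-TZVP//B3LYP-D3(BJ)/def2-SVP in the gas phase. The remaining single point carries a reaction energy of 1.1 kcal/mol in electronic energy between the separate, relaxed molecules of the two sides at ωB97X-D/def2-TZVP//B3LYP-D3(BJ)/def2-SVP in the gas phase.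

Back to the barrier, with each single point set against the optimisation's own level, in the same order.

First, from B3LYP-D3(BJ)/def2-SVP to B3LYP-D3(BJ)/6-31G(d)//B3LYP-D3(BJ)/def2-SVP the barrier, counted from the separated molecules, falls by 1.3 kcal/mol; both barriers are in electronic energy in the gas phase. For the second single point, from B3LYP-D3(BJ)/def2-SVP to M06-2X/6-31G(d)//B3LYP-D3(BJ)/def2-SVP the barrier, counted from the separated molecules, moves by 0.8 kcal/mol: the two values count as about the same; both barriers are in electronic energy in the gas phase. On the third, from B3LYP-D3(BJ)/def2-SVP to PBE0-D3(BJ)/def2-SVP//B3LYP-D3(BJ)/def2-SVP the barrier, counted from the separated molecules, falls by 3.5 kcal/mol; both barriers are in electronic energy in the gas phase. For the fourth, from B3LYP-D3(BJ)/def2-SVP to PBE0-D3(BJ)/def2-TZVP//B3LYP-D3(BJ)/def2-SVP the barrier, counted from the separated molecules, moves by 0.6 kcal/mol: the two values count as about the same; both barriers are in electronic energy in the gas phase. Finally, from B3LYP-D3(BJ)/def2-SVP to ωB97X-D/def2-TZVP//B3LYP-D3(BJ)/def2-SVP the barrier, counted from the separated molecules, rises by 5.0 kcal/mol; both barriers are in electronic energy in the gas phase. Outside that comparison, ωB97M-V/def2-TZVP, which benchmarks usually find more accurate, gives this step a barrier of 17.7 kcal/mol and a reaction energy of -3.3 kcal/mol on the same geometries. In electronic energy the step is therefore downhill, not uphill.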